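Take this drawing the way the forecaster took it, with no calculation at hand: `C[C:5](C)=[N+:6]=[N-:8].C/[CH:2]=[CH:3]\C=O>>C[C:5]1(C)[N:6]=[N:8][C@@H:3](C=O)[C@H:2]1C`. The forecaster thought at once of C5 as the nucleophilic end of the dipole. The step drawn here, read from left to right, is a 1,3-dipolar cycloaddition of a diazo compound to an alkene. Partner A is `C[C:5](C)=[N+:6]=[N-:8]`, which bears C5, N6 and N8, and partner B is `C/[CH:2]=[CH:3]\C=O`, which bears C2 and C3.

Read the drawing with me before going further. In partner A, C5 carries two methyl groups and a double bond to N6, and N6 carries a double bond to N8, with a formal positive charge on N6 and a formal negative charge on N8. In partner B, C2 carries a methyl group, C3 carries the aldehyde group, and a double bond joins C2 to C3. Two bonds form, C5-C2 and N8-C3, so a five-membered ring closes on C5, N6, N8, C3 and C2. C5-N6 drops to a single bond, and C2-C3 drops to a single bond.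

What would you make of that with only a pencil? The forecaster reasoned that the aldehyde group would leave C2 the carbon lowest in electron density. It pictured attack of C5 on C2 as the driving event of the step. It reasoned that the two methyl groups on C5 would lift the donor level of the dipole and lower the barrier. It also expected those groups and the methyl group on C2 to hinder the approach. The forecaster concluded that the two effects would partly cancel and guessed a figure for the barrier above the complex of the two partners. It expected the same hindrance to stretch the C5-C2 distance somewhat. N8-C3 was expected to be longer still. The forecaster judged the step strongly exothermic and both bonds still long at the transition state. It concluded that the transition state should lie early.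

Now to the calculation. How many stages does the path have? The path has a single stage. Its transition state carries a single imaginary frequency of 376i cm-1. What moves in that mode? Of the stretching of the two forming bonds in the imaginary mode, C5-C2 makes up 73%.

Start with the carbon-carbon contact, where the optimised structure has C5-C2 measuring 2.18 Å at the transition state. The forecast of 2.30 Å for C5-C2 came out 0.12 Å too long, which counts as a hit. How far apart are the atoms at the nitrogen end? The computed saddle point has N8-C3 measuring 2.47 Å. The forecast of 2.60 Å for N8-C3 came out 0.13 Å too long, which counts as a hit. For scale, the ring in the product has C5-C2 measuring 1.55 Å at the product end of the path and N8-C3 measuring 1.52 Å.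

Distances are one measure, and you will want a second. A word on terms: by bond order is meant the Wiberg bond order in the IAO basis, by charge the IAO charge, at B3LYP-D3(BJ)/def2-SVP. The calculation assigns a bond order of 0.38 for C5-C2 at the transition state and a bond order of 0.20 for N8-C3. Among the bonds already present in the partners, you find a bond order of 1.22 for C5-N6, a bond order of 1.46 for C2-C3 and a bond order of 2.34 for N6-N8. Put the new bonds on a scale from start to finish: C5-C2 has made 39% of its change in bond order, and N8-C3 has made 20% of its change in bond order. The two forming bonds have made 30% of their change in bond order on average. Where does that leave the transition state along the path? The blind forecast that the transition state would be early holds: the transition state is early.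

Which way has charge moved at that point? Partner A has given up 0.21 e of charge at the transition state, and partner B has taken up 0.21 e of charge at the transition state.

We come to the energies. Unless something else is named, an energy here is an electronic energy at ωB97X-D/def2-TZVP on geometries from B3LYP-D3(BJ)/def2-SVP in the gas phase and a barrier is counted from the complex of the two partners. Look at the frontier orbitals of the two partners, where the calculation places the HOMO of partner A at -5.4 eV at B3LYP-D3(BJ)/def2-SVP and the LUMO of partner B at -1.9 eV at B3LYP-D3(BJ)/def2-SVP. The gap from the HOMO of partner A to the LUMO of partner B at B3LYP-D3(BJ)/def2-SVP, 3.5 eV, is smaller than the gap from the HOMO of partner B to the LUMO of partner A at B3LYP-D3(BJ)/def2-SVP, 5.9 eV. Across the whole step, the calculation gives a reaction energy of -28.7 kcal/mol between the minima at the two ends of the path, in electronic energy at ωB97X-D/def2-TZVP//B3LYP-D3(BJ)/def2-SVP in the gas phase. What does reaching the saddle point cost the partners, and what do they get back from each other? The 14.6 kcal/mol of electronic energy to distort partner A, the 10.7 kcal/mol of electronic energy to distort partner B and the electronic interaction energy of -21.4 kcal/mol between them add up to the barrier of 3.9 kcal/mol in electronic energy above the separated molecules at B3LYP-D3(BJ)/def2-SVP in the gas phase.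

One question remains: how high is the step? Here the calculation arrives at a barrier that comes to 13.9 kcal/mol above the complex of the two partners, in electronic energy at ωB97X-D/def2-TZVP//B3LYP-D3(BJ)/def2-SVP in the gas phase. The blind forecast of 11.5 kcal/mol for the barrier in electronic energy above the complex of the two partners at ωB97X-D/def2-TZVP//B3LYP-D3(BJ)/def2-SVP in the gas phase came out 2.4 kcal/mol too low.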